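`C[CH:9](C)[CH:2]=O.N/[CH:4]=[CH:1]\N`

The case is best approached through what the drawing alone offers. One partner is an aldehyde whose carbonyl carbon, C2, is joined to C9, the central carbon of an isopropyl unit with its two methyl groups. The other partner has a carbon-carbon double bond between C1 and C4, and each of these two carbons bears one amino group. The reaction as drawn is `C[CH:9](C)[CH:2]=O.N/[CH:4]=[CH:1]\N>>C[CH:9](C)[CH:4](N)[CH:1](N)[CH:2]=O`. Comparing the two sides, C9 ends up on C4 and the aldehyde carbon C2 ends up on C1, which now bears an amino group and the aldehyde group. Two bonds form, C9-C4 and C2-C1, and one breaks, C9-C2, while C1-C4 drops to a single bond. The double bond of one partner is thus formally inserted into a carbon-carbon single bond of the other. The reacting atoms C9, C2, C1 and C4 form a ring of four atoms at the transition state.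

From these structures one would expect the polarity of the partners to shape the sequence of events. The forecaster reasoned that the amino groups would make C1 a nucleophilic carbon and that the aldehyde carbon C2 would serve as its electrophile. The opening event should therefore be addition of C1 to C2. That addition would push electron density onto the carbonyl oxygen and would leave C4 as a cationic carbon stabilised by its amino group. The forecaster pictured C9 then migrating from C2 to C4 with the carbonyl at C2 restored. In the forecaster's view C2-C1 would thus change before C9-C4. The path would run in two stages, with the formation of C2-C1 as the opening stage and the shift of C9 as the closing one. The forecaster judged that the transition state would be late. The forecaster argued that the barrier would carry the cost of breaking a full carbon-carbon bond, and that the amino groups would only partly stabilise the charges.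

The path can now be followed from its reactant end, and two conventions apply to the account. Here energies are given in electronic energy at B3LYP-D3(BJ)/def2-SVP in the gas phase, unless something else is named, and a barrier is counted from the complex of the two partners. Further, the bond orders are of Wiberg's kind, in the IAO basis. Three carbon-carbon contacts are worth watching throughout: C9-C4, C2-C1 and C9-C2. The structure close to the reactant side of the stretch is the place to start. 1% into the stretch of the path in which the bonds change, the electronic energy at B3LYP-D3(BJ)/def2-SVP in the gas phase stands at 17.1 kcal/mol above the complex of the two partners; C9-C4 is 3.04 Å long (bond order 0.00), C2-C1 is 2.30 Å long (0.13), C9-C2 is 1.54 Å long (0.96).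

Do these contacts change together or one after the other? Each bond can be timed by the place where it stands midway through its change. C2-C1 reaches half of its change at 27% of the stretch of the path in which the bonds change; C9-C2 reaches half of its change at 53% of that stretch; C9-C4 reaches half of its change at 71% of that stretch. Along the path C2-C1 changes before C9-C2. On the sequence of the two new bonds, the blind forecast that C2-C1 would change before C9-C4 along the path holds: along the path C2-C1 changes before C9-C4. The forecast that the path would run in two stages does not hold: along the path the bonds change in one stage.

Where, then, does the highest point of the path lie? The transition state lies at 52% of the stretch of the path in which the bonds change. Inside the ring of four atoms, 52% into the stretch of the path in which the bonds change, the electronic energy at B3LYP-D3(BJ)/def2-SVP in the gas phase stands at 56.7 kcal/mol above the complex of the two partners; C9-C4 is 2.59 Å long (bond order 0.18), C2-C1 is 1.57 Å long (0.85), C9-C2 is 2.04 Å long (0.50). Two comparisons within that ring complete the description of the saddle point. C2-C1 is further along than C9-C4 at the transition state, and at the transition state, C9-C2 is less advanced than C2-C1. As to its place on the path, the blind forecast that the transition state would be late does not hold: judged by how far the bond changes have come, the transition state is central.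

How high is this saddle point? The calculation gives a 56.7 kcal/mol barrier in electronic energy above the complex of the two partners at B3LYP-D3(BJ)/def2-SVP in the gas phase. Beside it stands a 60.0 kcal/mol barrier in electronic energy above the complex of the two partners at ωB97M-V/def2-TZVP//B3LYP-D3(BJ)/def2-SVP in the gas phase. The blind forecast of 42.0 kcal/mol for the barrier in electronic energy above the complex of the two partners at B3LYP-D3(BJ)/def2-SVP in the gas phase was 14.7 kcal/mol too low.

The far side of the saddle point remains, and the contact to watch there is C9-C4. 74% into the stretch of the path in which the bonds change, the electronic energy at B3LYP-D3(BJ)/def2-SVP in the gas phase stands at 46.6 kcal/mol above the complex of the two partners; C9-C4 is 2.30 Å long (bond order 0.52), C2-C1 is 1.53 Å long (0.92), C9-C2 is 2.34 Å long (0.15). At 74% of that stretch the path is not yet at its end: the energy there lies 54.1 kcal/mol above the minimum at the product end of the path. The step has a reaction energy in electronic energy between the minima at the two ends of the path at B3LYP-D3(BJ)/def2-SVP in the gas phase that comes to -7.5 kcal/mol.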